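`COC(=O)C[C:9]#[N+:8][S-:5].C[C:3](CC#N)=[CH2:4]`

Student: I have a nitrile sulfide and an alkene in front of me. Which bonds change when they react, and how high is the climb?

Tutor: Two bonds have to be made, C9-C4 and S5-C3, in the reaction as drawn: `COC(=O)C[C:9]#[N+:8][S-:5].C[C:3](CC#N)=[CH2:4]>>COC(=O)C[C:9]1=[N:8][S:5][C@@:3](C)(CC#N)[CH2:4]1`. No bond is drawn as breaking. C4-C3 drops to a single bond, and C9-N8 is drawn triple on the left and double on the right.

Let us take it patiently, from the drawing to the numbers, and read the two reactants atom by atom. In `COC(=O)C[C:9]#[N+:8][S-:5]` the atoms C9, N8 and S5 are bonded in a chain, with the formal positive charge on N8 and the formal negative charge on S5. C9 also bears a methylene group that leads to the ester group. In `C[C:3](CC#N)=[CH2:4]` C3 is double-bonded to the methylene end C4, and C3 also carries a methyl group and a methylene group bearing the cyano group. C9 joins C4 and S5 joins C3, so a ring closes through C9, N8, S5, C3 and C4. The product `COC(=O)CC1=NS[C@@](C)(CC#N)C1` holds a five-membered ring, with the ester group and the cyano group on its side chains.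

As drawn, from left to right, this step is a 1,3-dipolar cycloaddition of a nitrile sulfide to an alkene.

Two conventions come in before we walk along the path. For the energies, barriers are counted from the complex of the two partners; unless something else is named they are given in electronic energy, in the gas phase, at B3LYP-D3(BJ)/def2-SVP. Bond orders are Wiberg bond orders in the IAO basis and charges are IAO charges.

Look at the atom pairs C9 with C4 and S5 with C3, the two that have to join. 25% into the stretch of the path in which the bonds change, the electronic energy at B3LYP-D3(BJ)/def2-SVP in the gas phase stands at 13.7 kcal/mol above the complex of the two partners; C9-C4 is 2.25 Å long (bond order 0.24), S5-C3 is 2.89 Å long (0.18).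

How high is the barrier on this path? In the calculation this step has a barrier in electronic energy above the complex of the two partners at B3LYP-D3(BJ)/def2-SVP in the gas phase that comes to 13.9 kcal/mol. Next to it stands a barrier in electronic energy above the complex of the two partners at ωB97M-V/def2-TZVP//B3LYP-D3(BJ)/def2-SVP in the gas phase that comes to 17.1 kcal/mol.

Where on the path does the transition state lie? The transition state comes at 29% of the stretch of the path in which the bonds change. Judged by how far the bond changes have come at the transition state, 26% on average (under 40% early, over 60% late), the transition state is early; the per cent of the stretch says where it lies on the way, which is another measure. Along the path the bonds change in one stage.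

Turn back to the same atoms, C9 with C4 and S5 with C3. 75% into the stretch of the path in which the bonds change, the electronic energy at B3LYP-D3(BJ)/def2-SVP in the gas phase stands at 12.2 kcal/mol below the complex of the two partners; C9-C4 is 1.58 Å long (bond order 0.93), S5-C3 is 2.45 Å long (0.70).

At 75% of that stretch the path is not yet at its end: the energy there lies 24.8 kcal/mol above the minimum at the product end of the path. The calculation gives a reaction energy of -37.0 kcal/mol in electronic energy between the minima at the two ends of the path at B3LYP-D3(BJ)/def2-SVP in the gas phase. On the same geometries the more reliable ωB97M-V/def2-TZVP gives this step a reaction energy of -46.1 kcal/mol.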